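Which bonds have to change in `O=[C:8]1[CH:4]=[C:5](c2cc(F)cc(F)c2)[CH2:7]1>>O=[C:8]=[CH:4][C:5](c1cc(F)cc(F)c1)=[CH2:7]`? C8-C7 breaks, and it is the one bond drawn as lost. No new bond joins two atoms that were apart. C4-C5 drops to a single bond. C5-C7 rises to a double bond. C8-C4 rises to a double bond. The reactant holds a four-membered ring, and the product keeps the difluorophenyl ring alone. The difluorophenyl group stays on C5, and the oxygen stays on C8.

As drawn, from left to right, this step is an electrocyclic ring opening of a cyclobutenone to a vinylketene.

A sceptic has several things to ask of this drawing. How high is the saddle point between the two ends? From which point is that height counted? How much of the number belongs to the method behind it? And where does the step end up? Any height needs stated terms: unless something else is named, an energy here is an electronic energy at ωB97M-V/def2-TZVP on geometries from B3LYP-D3(BJ)/def2-SVP in the gas phase, and a barrier is counted from the reactant at its lowest located minimum.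

Getting from the ring to the saddle point costs a barrier of 27.6 kcal/mol in electronic energy above the reactant at its lowest located minimum at ωB97M-V/def2-TZVP//B3LYP-D3(BJ)/def2-SVP in the gas phase. Does the count have a second starting point? It does: the minimum at the reactant end of the path is one of its own, and from there the calculation has a barrier of 27.6 kcal/mol in electronic energy above the minimum at the reactant end of the path at ωB97M-V/def2-TZVP//B3LYP-D3(BJ)/def2-SVP in the gas phase.

Then the method. What does the height owe to the level, with the structures held still? Keeping the structures of the saddle point and of the minima on both sides as B3LYP-D3(BJ)/def2-SVP gave them, the barrier in electronic energy above the reactant at its lowest located minimum in the gas phase is 25.2 kcal/mol at B3LYP-D3(BJ)/def2-SVP, 27.2 kcal/mol at M06-2X/6-311+G(d,p), 27.2 kcal/mol at M06-2X/def2-TZVP, 28.9 kcal/mol at ωB97X-D/6-311+G(d,p) and 27.6 kcal/mol at ωB97M-V/def2-TZVP.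

Each of these values can be read against the level that supplied the geometries, and a careful reader makes that comparison one level at a time. In electronic energy in the gas phase, the change from B3LYP-D3(BJ)/def2-SVP to M06-2X/6-311+G(d,p)//B3LYP-D3(BJ)/def2-SVP raises the barrier, counted from the reactant at its lowest located minimum, by 2.0 kcal/mol. The second comparison is of the same kind: in electronic energy in the gas phase, the change from B3LYP-D3(BJ)/def2-SVP to M06-2X/def2-TZVP//B3LYP-D3(BJ)/def2-SVP raises the barrier, counted from the reactant at its lowest located minimum, by 2.0 kcal/mol. The third runs likewise: in electronic energy in the gas phase, the change from B3LYP-D3(BJ)/def2-SVP to ωB97X-D/6-311+G(d,p)//B3LYP-D3(BJ)/def2-SVP raises the barrier, counted from the reactant at its lowest located minimum, by 3.7 kcal/mol.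

Where does the step lead, once the ring is open? The step ends with a reaction energy in electronic energy between the minima at the two ends of the path at B3LYP-D3(BJ)/def2-SVP in the gas phase that comes to 0.7 kcal/mol. The same step has a reaction energy in electronic energy between the minima at the two ends of the path at ωB97M-V/def2-TZVP//B3LYP-D3(BJ)/def2-SVP in the gas phase that comes to 1.3 kcal/mol.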